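Which atoms of these two molecules become bonded to each other, and what stands on each of them? Start with the groups on the reacting atoms, and read them from `CC[N:8]=[N+:5]=[N-:9].C[C:2]#[C:4]c1cccnc1>>CC[n:8]1[n:5][n:9][c:4](-c2cccnc2)[c:2]1C`. As drawn, from left to right, this step is a 1,3-dipolar cycloaddition of an azide to an alkyne. On the left stands ethyl azide, a chain of three nitrogens: N8 carries the ethyl group, N5 in the middle carries the formal positive charge, and N9 at the end carries the formal negative charge and no substituent. The other molecule is an internal alkyne, with C2 and C4 joined by a triple bond. C2 carries a methyl group. C4 carries a pyridine ring, attached through the ring carbon meta to the ring nitrogen. On the right stands one neutral molecule, a triazole whose ring of five atoms runs N8, N5, N9, C4, C2. Two bonds are new on this side: N8-C2 forms, joining the nitrogen with the ethyl group to the carbon with the methyl group, and N9-C4 forms, joining the end nitrogen to the carbon with the pyridine ring. The triple bond of the alkyne and the two double bonds of the azide chain stand in the product as ring bonds of the triazole.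

The energies are electronic, in the gas phase; one set of geometries, optimised at B3LYP-D3(BJ)/def2-SVP, serves both levels; by reaction energy is meant the difference between the separate, relaxed molecules of the two sides. This step's reaction energy reads -73.7 kcal/mol at B3LYP-D3(BJ)/def2-SVP and -65.5 kcal/mol at B3LYP-D3(BJ)/def2-TZVP: the reaction energy shifts by +8.2 kcal/mol. In this class, with 427 steps counted, the median shift is +8.2 kcal/mol and eight of ten fall between +7.1 kcal/mol and +9.3 kcal/mol; this step, one of those counted, lies inside that span. As to a further step of the class, the class's rule gives that step's reaction energy at B3LYP-D3(BJ)/def2-TZVP as the one at B3LYP-D3(BJ)/def2-SVP plus 8.2 kcal/mol, give or take 1.1 kcal/mol (how far that span reaches from its median); it is the shift's spread that the margin measures: how near either level comes to the true value is another matter. Worked on this step, -73.7 kcal/mol plus 8.2 kcal/mol makes -65.5 kcal/mol: the value at B3LYP-D3(BJ)/def2-TZVP, to the tenth.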